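`CS(=O)(=O)[N:9]=[N+:5]=[N-:4].C1COC([C:8]#[CH:1])O1`

What do people mean by "the barrier" of this step, when one saddle point can carry several numbers?

Let us begin with the structures. Two bonds have to be made, N9-C1 and N4-C8, in this reaction: `CS(=O)(=O)[N:9]=[N+:5]=[N-:4].C1COC([C:8]#[CH:1])O1>>CS(=O)(=O)[n:9]1[n:5][n:4][c:8](C2OCCO2)[cH:1]1`. No bond is marked as cut right through. C1-C8 starts as the triple bond of the alkyne and ends inside the new ring, and N5-N4 stays a bond as well. The sulfonyl group remains on N9, and the ring with two oxygens remains on C8. The product holds a new five-membered ring of three nitrogens and two carbons.

The step drawn here, read from left to right, is a 1,3-dipolar cycloaddition of an azide to an alkyne.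

Now to your question. A barrier is a difference between two energies, that of the saddle point and that of a chosen starting point. So we need to ask some plain things. How high is the saddle point above its starting point? Does that height change when the energy method changes and the geometries do not? And where does the step lead?

We need a convention before any energy can be named: what follows is electronic energy at ωB97M-V/def2-TZVP on geometries from B3LYP-D3(BJ)/def2-SVP in the gas phase, with each barrier counted from the complex of the two partners, wherever nothing else is named. The calculation assigns this step a 26.1 kcal/mol barrier at ωB97M-V/def2-TZVP//B3LYP-D3(BJ)/def2-SVP in the gas phase, in electronic energy, above the complex of the two partners. That number carries its kind of energy, its zero, its level and its medium with it, and each of these belongs to what is being quoted.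

Next, hold every atom in place and change the energy method alone. On the geometries optimised at B3LYP-D3(BJ)/def2-SVP, the saddle point's and those of the minima on both sides, the barrier in electronic energy above the complex of the two partners in the gas phase comes to 24.8 kcal/mol at B3LYP-D3(BJ)/def2-SVP, 27.9 kcal/mol at M06-2X/6-311+G(d,p), 26.7 kcal/mol at M06-2X/6-31G(d), 23.4 kcal/mol at PBE0-D3(BJ)/def2-SVP and 26.1 kcal/mol at ωB97M-V/def2-TZVP. All five numbers belong to one saddle point.

Each can also be set against the level that produced the geometries. In one comparison, going from B3LYP-D3(BJ)/def2-SVP to PBE0-D3(BJ)/def2-SVP//B3LYP-D3(BJ)/def2-SVP, in electronic energy in the gas phase, lowers the barrier, counted from the complex of the two partners, by 1.4 kcal/mol. In a second, going from B3LYP-D3(BJ)/def2-SVP to M06-2X/6-31G(d)//B3LYP-D3(BJ)/def2-SVP, in electronic energy in the gas phase, raises the barrier, counted from the complex of the two partners, by 1.9 kcal/mol. In a third, going from B3LYP-D3(BJ)/def2-SVP to M06-2X/6-311+G(d,p)//B3LYP-D3(BJ)/def2-SVP, in electronic energy in the gas phase, raises the barrier, counted from the complex of the two partners, by 3.1 kcal/mol.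

That leaves the destination, the product `CS(=O)(=O)n1cc(C2OCCO2)nn1`.

The step has a -61.3 kcal/mol reaction energy at ωB97M-V/def2-TZVP//B3LYP-D3(BJ)/def2-SVP in the gas phase, in electronic energy, between the minima at the two ends of the path.

The geometry's own level gives a -58.8 kcal/mol reaction energy at B3LYP-D3(BJ)/def2-SVP in the gas phase, in electronic energy, between the minima at the two ends of the path.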